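`C[C@:7]1(c2cc(F)cc(F)c2)[CH:2]=[CH:3][CH2:5][S:9]1(=O)=O`

C7, a reacting atom in `C[C@:7]1(c2cc(F)cc(F)c2)[CH:2]=[CH:3][CH2:5][S:9]1(=O)=O>>C/[C:7](c1cc(F)cc(F)c1)=[CH:2]\[CH:3]=[CH2:5].O=[S:9]=O`, carries a methyl group and a phenyl ring with fluorine at both meta positions, and it is a stereocentre as drawn. The step drawn here, read from left to right, is a cheletropic loss of sulfur dioxide from a 3-sulfolene to a diene. The reactant is a five-membered ring of the atoms C7, C2, C3, C5 and S9. S9 is a sulfone sulfur: it bears two oxygen atoms, each doubly bonded, and its two ring bonds run to C7 and C5. C7 bears no hydrogen; its four bonds run to S9, C2, the methyl carbon and the fluorinated aryl ring. C5 is a methylene group, bonded to S9 and C3 and bearing two hydrogens. C2 and C3 each bear one hydrogen and are joined by the double bond of the ring. The ring carries no further substituent. The products are two molecules, an open-chain diene and sulfur dioxide. Two bonds break, C7-S9 and C5-S9, and S9 departs from the carbon chain with its two oxygen atoms. Three carbon-carbon bonds change order in the same step: C7-C2 rises to a double bond, C3-C5 rises to a double bond, and C2-C3 drops to a single bond. In the diene, C7 is a trigonal alkene carbon bearing the methyl and aryl groups, with the methyl group drawn cis to C3, and C5 is a terminal methylene end. The geometries come from B3LYP-D3(BJ)/def2-SVP; the barriers, electronic energies in the gas phase, count from the reactant at its lowest located minimum. This step's barrier is 17.0 kcal/mol at B3LYP/def2-SVP and 18.0 kcal/mol at B3LYP-D3(BJ)/def2-SVP: it moves by +1.0 kcal/mol. Among the 477 steps of its class computed alike the median move is 0.0 kcal/mol; between -1.0 kcal/mol and +1.1 kcal/mol lie eight of ten: this step lies inside that span. The class's median move, 0.0 kcal/mol, is small: what counts on a next step of this class computed alike is the allowance: the barrier at B3LYP/def2-SVP with the median added came within 1.1 kcal/mol of the barrier at B3LYP-D3(BJ)/def2-SVP in eight of ten or more of these steps. This step's own sum, 17.0 kcal/mol, misses its barrier at B3LYP-D3(BJ)/def2-SVP by 1.0 kcal/mol: within the allowance. This step's barrier is better taken from ωB97M-V/def2-TZVP, which on the same geometries gives 32.4 kcal/mol.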